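The task: follow the step `CC(C)(C)c1ccc[nH:2][c:5]1=[O:3].[OH2:6]>>CC(C)(C)c1ccc[n:2][c:5]1[OH:3].[OH2:6]` from the reactant end to the product end of its path, and state how high its barrier is and where its transition state lies. Two bonds have to form, H2-O6 and O3-H6, and two have to break, H2-N2 and O6-H6. The step drawn here, read from left to right, is a tautomerisation by a 1,3-proton shift over one relay molecule.

The reactant `CC(C)(C)c1ccc[nH:2][c:5]1=[O:3]` is built on a six-membered ring that holds one nitrogen and carries a tert-butyl group. N2 carries H2, and C5, its neighbour in the ring, carries O3 by a double bond. The tert-butyl group stands on the other ring neighbour of C5. N2, C5 and O3 thus form a chain of three atoms, with H2 on N2 at one end and no hydrogen on O3 at the other. The water molecule `[OH2:6]` brings O6 with H6 on it. O6 has to hand H6 over to O3 and take up H2 from N2, so the relay molecule `[OH2:6]` on the product side holds H2 in the place of H6. In the product `CC(C)(C)c1ccc[n:2][c:5]1[OH:3]`, N2 carries no hydrogen, O3 carries the former H6, and C5-O3 drops to a single bond.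

Four bonds to hydrogen are to be followed along the path, and the energy with them. Barriers are counted from the complex of the two partners; unless something else is named they are given in electronic energy, in a conductor-like polarizable continuum model of water, at B3LYP-D3(BJ)/ma-def2-SVP (with p functions on hydrogen); the geometries were optimised in that medium too. The bond orders are of Wiberg's kind, in the IAO basis.

Start with H2 on N2 and H6 on O6, the two hydrogens that have to move. In the calculation, at 8% of the stretch of the path in which the bonds change the electronic energy at B3LYP-D3(BJ)/ma-def2-SVP (with p functions on hydrogen) in a conductor-like polarizable continuum model of water is 1.8 kcal/mol above the complex of the two partners, with H2-O6 at 1.73 Å (bond order 0.10), O3-H6 at 1.64 Å (0.15), H2-N2 at 1.03 Å (0.78), O6-H6 at 1.00 Å (0.72). Turn next to the same two hydrogens and to O3, the atom that takes up H6. Next on the path, at 50% of that stretch the energy is 14.5 kcal/mol, with H2-O6 at 1.44 Å (bond order 0.25), O3-H6 at 1.14 Å (0.51), H2-N2 at 1.12 Å (0.63), O6-H6 at 1.35 Å (0.37).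

The point at 50% of that stretch is not the path's end: its energy stands 8.6 kcal/mol above the minimum at the product end of the path. The calculation gives a reaction energy between the minima at the two ends of the path, in electronic energy at B3LYP-D3(BJ)/ma-def2-SVP (with p functions on hydrogen) in a conductor-like polarizable continuum model of water that comes to 5.9 kcal/mol.

How high is the barrier? For the transition state the calculation has a barrier above the complex of the two partners, in electronic energy at B3LYP-D3(BJ)/ma-def2-SVP (with p functions on hydrogen) in a conductor-like polarizable continuum model of water that comes to 15.1 kcal/mol. Beside it stands a barrier above the complex of the two partners, in electronic energy at ωB97M-V/def2-TZVP//B3LYP-D3(BJ)/ma-def2-SVP (with p functions on hydrogen) in a conductor-like polarizable continuum model of water that comes to 16.5 kcal/mol.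

Where does the transition state lie? The transition state comes at 56% of the stretch of the path in which the bonds change. How far have the bond changes come there? Judged by how far the bond changes have come at the transition state, 57% on average (under 40% early, over 60% late), the transition state is central; the per cent of the stretch says where it lies on the way, which is another measure. Along the path the bonds change in one stage.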